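`C[C:5]#[N+:9][S-:7].C[C:1]1=[CH:6]CCCC1=O`

Two bonds have to be made in this step, C5-C1 and S7-C6, and two others have to give up bond order. C1-C6 drops to a single bond, and C5-N9, drawn as a triple bond in the open-chain reactant, is drawn as a double bond in the product. Nothing is cut off: every atom of both reactants ends up in one molecule. The methyl member can stand as the model for the drawing: `C[C:5]#[N+:9][S-:7].C[C:1]1=[CH:6]CCCC1=O>>C[C:5]1=[N:9][S:7][C@@H:6]2CCCC(=O)[C@:1]12C`. In `C[C:5]#[N+:9][S-:7]` the three atoms C5, N9 and S7 form an unbranched chain, with a formal positive charge on N9 and a formal negative charge on S7. In the cyclohexenone `C[C:1]1=[CH:6]CCCC1=O` the alkene carbons are C1 and C6: C1 carries a methyl group and is bonded to the carbonyl carbon, and C6 carries a hydrogen. The two ends of the chain add across this alkene, C5 to C1 and S7 to C6. In the drawn product a five-membered ring holding sulfur and nitrogen shares an edge with the six-membered ring of the ketone.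

Only one position changes across the four members: the group on C5. It is methyl in `C[C:5]#[N+:9][S-:7]`, hydrogen in `[CH:5]#[N+:9][S-:7]`, difluoromethyl in `FC(F)[C:5]#[N+:9][S-:7]` and trifluoromethyl in `FC(F)(F)[C:5]#[N+:9][S-:7]`. The cyclohexenone stays the same throughout. The varied group sits directly on a reacting atom, the carbon that takes up C5-C1, and it stays there in the product, where C5 is bound to N9 and C1. As drawn, the members fall into two groups. The methyl and hydrogen members carry no fluorine, while the difluoromethyl and trifluoromethyl members carry two and three fluorine atoms on the carbon attached to C5.

The drawings settle which atoms connect and nothing beyond that. Three questions remain open. How high is the barrier for each member? How far have the new bonds come at the saddle point? Which other quantity changes from member to member along with the barrier?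

The heights come first. As a convention, barriers are counted from the separated molecules; unless something else is named they are given in electronic energy, in the gas phase, at ωB97M-V/def2-TZVP//B3LYP-D3(BJ)/def2-SVP. In the first of the two groups, the barrier in electronic energy above the separated molecules at ωB97M-V/def2-TZVP//B3LYP-D3(BJ)/def2-SVP in the gas phase for the methyl member, 5.3 kcal/mol, and that for the hydrogen member, 6.2 kcal/mol, are about the same. In the second group, the barrier in electronic energy above the separated molecules at ωB97M-V/def2-TZVP//B3LYP-D3(BJ)/def2-SVP in the gas phase for the difluoromethyl member, 3.5 kcal/mol, and that for the trifluoromethyl member, 4.3 kcal/mol, are about the same. Across the four members the calculation gives a range of 2.7 kcal/mol between the lowest and the highest value of the barrier in electronic energy above the separated molecules at ωB97M-V/def2-TZVP//B3LYP-D3(BJ)/def2-SVP in the gas phase in the series.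

The structure of the saddle point comes next, and with it a second convention: bond orders are Wiberg bond orders in the IAO basis, at B3LYP-D3(BJ)/def2-SVP. Where on the way from reactants to product does the saddle point stand? The transition state is early in all four members. How much of the change in bond order has been made there? The two forming bonds have made 33% of their change in bond order on average at the transition state of the methyl member, and the two forming bonds have made 29% of their change in bond order on average at the transition state of the hydrogen member. The two forming bonds have made 30% of their change in bond order on average at the transition state of the difluoromethyl member, and the two forming bonds have made 25% of their change in bond order on average at the transition state of the trifluoromethyl member.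

Which of the two new bonds has come further? S7-C6 and C5-C1 are about equally far along at the transition state of the hydrogen member, and at the transition state of the trifluoromethyl member, S7-C6 and C5-C1 are about equally far along. The two remaining members are given bond by bond. C5-C1 stands at 28% of its change in bond order at the transition state of the methyl member, and S7-C6 stands at 39% of its change in bond order. C5-C1 stands at 27% of its change in bond order at the transition state of the difluoromethyl member, and S7-C6 stands at 33% of its change in bond order.

Geometry offers one direct measure, the distance across S7-C6 in each optimised saddle point. In rising order of the length of S7-C6 at the transition state: the methyl member, 2.51 Å; the difluoromethyl member, 2.63 Å; the hydrogen member, 2.70 Å; the trifluoromethyl member, 2.74 Å. Does this length go along with the barrier? Among the four members, in two of the three pairs that differ in both, the lower barrier in electronic energy above the separated molecules at ωB97M-V/def2-TZVP//B3LYP-D3(BJ)/def2-SVP in the gas phase goes with the longer S7-C6 distance at the transition state, in the other one with the shorter: the two do not go one way together.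

How evenly do the two new bonds change? The calculation finds a synchronicity of 0.84 at the transition state of the methyl member, beside a synchronicity of 0.95 at the transition state of the hydrogen member. The second group comes out with a synchronicity of 0.91 at the transition state of the difluoromethyl member and a synchronicity of 0.97 at the transition state of the trifluoromethyl member.

The last quantity belongs to the whole step, from the separate reactants to the product. In rising order of the reaction energy in electronic energy between the separate, relaxed molecules of the two sides at ωB97M-V/def2-TZVP//B3LYP-D3(BJ)/def2-SVP in the gas phase: the trifluoromethyl member, -55.7 kcal/mol; the difluoromethyl member, -54.2 kcal/mol; the hydrogen member, -47.4 kcal/mol; the methyl member, -45.2 kcal/mol. Does the reaction energy go along with the barrier here? Among the four members, in every pair that differs in both, the lower barrier in electronic energy above the separated molecules at ωB97M-V/def2-TZVP//B3LYP-D3(BJ)/def2-SVP in the gas phase goes with the lower reaction energy between the separate, relaxed molecules of the two sides.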